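Start with what you can read off the structures: what sits on the reacting atoms? In `C[C:5](C)=[C:4]=O`, C5 carries two methyl groups and is double-bonded to C4, and C4 carries a doubly bonded oxygen atom with no label. In `CC(Cl)=[C:1]=[O:3]`, C1 is the central carbon of the ketene. It is double-bonded to O3 on one side and, on the other, to an unlabelled carbon that carries a methyl group and a chlorine atom. The chlorine therefore stands one atom away from C1. The whole step, as drawn, is `C[C:5](C)=[C:4]=O.CC(Cl)=[C:1]=[O:3]>>C/C(Cl)=[C:1]1/[C:5](C)(C)[C:4](=O)[O:3]1`. The step drawn here, read from left to right, is a [2+2] cycloaddition of two ketenes to a 4-alkylidene beta-lactone (the diketene type).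

Which bonds change? Two bonds form between the molecules. C5-C1 joins the carbon with the two methyl groups to the central carbon of the chlorine-bearing ketene. C4-O3 joins the central carbon of the dimethyl-substituted ketene to the oxygen of the chlorine-bearing one. Within the molecules, C5-C4 drops to a single bond, and C1-O3 drops to a single bond. The carbon-oxygen double bond at C4 stays as drawn, and so does the carbon-carbon double bond that links C1 to the carbon with the methyl group and the chlorine.

What is new in `C/C(Cl)=[C:1]1\[O:3][C:4](=O)[C:5]1(C)C`? You now have a four-membered ring of C1, C5, C4 and O3. C5 has four carbon neighbours, C4 is the carbonyl carbon of a lactone, and C1 holds the double bond outside the ring.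

Both barriers are electronic energies in the gas phase, counted from the separated molecules, on geometries from B3LYP-D3(BJ)/def2-SVP. -0.3 kcal/mol: by so much this step's barrier moves from M06-2X/def2-TZVP, 14.2 kcal/mol, to ωB97M-V/def2-TZVP, 13.9 kcal/mol. For that change the class's median is -0.9 kcal/mol over 266 steps computed alike; eight of ten lie between -1.8 kcal/mol and -0.3 kcal/mol; this step lies at the upper edge of that span. A next step of this class computed alike: its barrier at M06-2X/def2-TZVP plus the class's median, give or take 0.9 kcal/mol, is what to expect at ωB97M-V/def2-TZVP: it held in eight of ten or more of these steps. This step's own sum, 13.3 kcal/mol, misses its barrier at ωB97M-V/def2-TZVP by 0.6 kcal/mol: within the allowance.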